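What can be read off the drawing before any number is asked for? The reactant is `C#[C:9][CH:8](C)[CH2:5]/[C:6](C)=[CH:3]/C`. C9 is an alkyne carbon whose partner in the triple bond is the terminal carbon. C8 bears a methyl group and stands between C9 and the methylene carbon C5. C5 is bonded to C6, which carries a methyl group and is doubly bonded to C3. C3 carries a methyl group and the vinylic hydrogen H3.

Which bonds have to change? The products are propene `[CH2:5]=[CH:8]C`, the internal alkyne `C[C:3]#[C:6]C` and acetylene `C#[CH:9]`. C9-H3 forms. C3-H3 breaks, C5-C6 breaks, and C8-C9 breaks. The six reacting atoms H3, C3, C6, C5, C8 and C9 make up a ring at the transition state.

What would one say of this without a calculation? The forecaster reasoned that a vinylic bond to hydrogen has to be given up and that an alkyne carbon would accept the hydrogen reluctantly. It reasoned that the three products should be less bound than the reactant, since sigma bonds are traded for pi bonds. The forecaster concluded that the step should be costly. Both carbon-carbon bonds that break were expected to be long at the saddle point. The forecaster argued that C9 would rehybridise as H3 comes near, so that electron flow should favour release of acetylene. It expected C8-C9 to be further along than C5-C6, and it thought that C5-C6 would be held back by the need to build the new triple bond.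

How long are the two carbon-carbon bonds at the saddle point? In the calculated geometry C8-C9 at the transition state, 2.15 Å, is longer than C5-C6, 2.04 Å. On C5-C6: the blind forecast of 2.10 Å for C5-C6 at the transition state is 0.06 Å longer than the calculated value and counts as a hit. On C8-C9: the forecast of 2.25 Å for C8-C9 is 0.10 Å longer than the calculated value and counts as a hit.

Where does the hydrogen stand between its two carbons? The calculation gives a plain answer: C9-H3 at the transition state, 1.17 Å, is shorter than C3-H3, 1.52 Å.

Lengths of different kinds of bond are hard to set against one another, so what else has to be known? A share of each bond's change is needed, and that calls for a definition: the charges are IAO charges and the bond orders are of Wiberg's kind, in the IAO basis, at B3LYP-D3(BJ)/def2-SVP on the data set's geometries. For the hydrogen the calculation finds that C9-H3 has made 72% of its change in bond order at the transition state, and C3-H3 has made 74% of its change in bond order. For the carbon skeleton, C5-C6 has made 53% of its change in bond order, and C8-C9 has made 68% of its change in bond order. Of the comparisons among these bonds the calculation supports this one: at the transition state, C5-C6 is less advanced than C9-H3. On the two carbon-carbon bonds: the blind forecast that C8-C9 would be further along than C5-C6 at the transition state has the numbers leaning in its favour: they put C8-C9 ahead, though not by enough on every measure for a firm call.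

Which side does the saddle point look like? By the calculation, on average the four forming and breaking bonds stand at 67% of their change in bond order at the transition state, and the transition state is late.

How high is the barrier? A convention has to come in here: unless something else is named, an energy here is an electronic energy at B3LYP-D3/TZVP in the gas phase, and a barrier is counted from the reactant as the data set optimised it on its own. The energies are the RGD1 data set's own, at B3LYP-D3/TZVP; the set assigned the saddle point to this reaction with a trained classifier and reports no path followed from it at a DFT level; bond orders and charges are ours, at B3LYP-D3(BJ)/def2-SVP on the data set's geometries. The calculation gives a barrier in electronic energy at B3LYP-D3/TZVP in the gas phase (above the reactant as the data set optimised it on its own) that comes to 105.5 kcal/mol. On the height: the blind forecast of 68.0 kcal/mol for the barrier in electronic energy at B3LYP-D3/TZVP in the gas phase (above the reactant as the data set optimised it on its own) lies 37.5 kcal/mol under the calculated value.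

How do the two sides compare? The calculation gives a 56.2 kcal/mol reaction energy in electronic energy at B3LYP-D3/TZVP in the gas phase (between the molecules of the two sides, each as the data set optimised it on its own). What then does the way back cost? For the three products the calculation gives a 49.3 kcal/mol reverse barrier in electronic energy at B3LYP-D3/TZVP in the gas phase (above the separate products, each as the data set optimised it on its own).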